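Two bonds have to be made in `Cl/[CH:4]=[CH:7]/[CH:8]=[CH2:9].C[C:6](C)=[CH:5]C(=O)C(F)(F)F>>C[C:6]1(C)[CH2:9][CH:8]=[CH:7][C@H:4](Cl)[C@H:5]1C(=O)C(F)(F)F`: C9-C6 and C4-C5, and the drawing shows none that has to break. Across the same step, C9-C8, C7-C4 and C6-C5 drop to a single bond, and C8-C7 rises to a double bond. The step drawn here, read from left to right, is a Diels-Alder reaction. Partner A is `[CH2:9]=[CH:8]/[CH:7]=[CH:4]/Cl`, which bears C4, C7, C8 and C9, and partner B is `C[C:6](C)=[CH:5]C(=O)C(F)(F)F`, which bears C5 and C6.

The chlorine atom stands on C4, at one end of partner A, and C9 at the other end is a methylene carbon. Partner B carries the trifluoroacetyl group on C5 and two methyl groups on C6. C9 is joined to C6 and C4 to C5, so the product holds a ring of six carbons, with chlorine and the trifluoroacetyl group on the neighbouring atoms C4 and C5.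

The two new bonds thus join differently substituted ends. Do they form in step, or has one come further by the transition state? And where does that structure lie between reactants and product? The saddle point is exo, reckoned by the trifluoroacetyl group, and its reacting atoms form a ring of six. The optimised structure has C9-C6 at 1.98 Å and C4-C5 at 2.67 Å at the transition state. Against these stand C9-C6 measuring 1.56 Å at the product end of the path and C4-C5 measuring 1.54 Å.

To say how far each bond has come: by bond order is meant the Wiberg bond order in the IAO basis, by charge the IAO charge, at B3LYP-D3(BJ)/def2-SVP. C9-C6 has covered 52% of the way to its product bond order at the transition state, while C4-C5 has covered 21% of the way to its product bond order. Along the path C4-C5 lags behind C9-C6, and along the path the bonds change in one stage. On average the two forming bonds stand at 37% of their change in bond order at the transition state; this is an early transition state.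

And the bonds that stay in place while their order changes? In the calculation, partner B holds C6-C5 with a bond order of 1.29 at the transition state. Within partner A the same structure has C9-C8 with a bond order of 1.38, C7-C4 with a bond order of 1.53 and C8-C7 with a bond order of 1.37.

Now the energies. For these, unless the sentence names something else, read every energy as electronic energy at ωB97M-V/def2-TZVP on geometries from B3LYP-D3(BJ)/def2-SVP in the gas phase and every barrier as measured from the separated molecules. Which partner gives electrons to the other? Of the two orbital pairings, the gap from the HOMO of partner A to the LUMO of partner B at B3LYP-D3(BJ)/def2-SVP, 4.3 eV, is smaller than the gap from the HOMO of partner B to the LUMO of partner A at B3LYP-D3(BJ)/def2-SVP, 6.2 eV. At the saddle point, partner A has given up 0.17 e of charge at the transition state, and partner B has taken up 0.17 e of charge at the transition state.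

How high is the climb? The calculation gives a barrier of 21.2 kcal/mol at ωB97M-V/def2-TZVP//B3LYP-D3(BJ)/def2-SVP in the gas phase, in electronic energy, above the separated molecules. And where does the step end? The computed step closes with a -41.6 kcal/mol reaction energy at ωB97M-V/def2-TZVP//B3LYP-D3(BJ)/def2-SVP in the gas phase, in electronic energy, between the separate, relaxed molecules of the two sides.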